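A: Look at what sits on the reacting atoms in `COc1ccccc1S[C:6]([O:5][CH2:2][CH:1]=[CH2:3])=[S:9]>>COc1ccccc1S[C:6](=[O:5])[S:9][CH2:3][CH:1]=[CH2:2]`. C6 carries S9 by a double bond, O5 by a single bond, and a further sulfur that bears a benzene ring with a methoxy group on the neighbouring ring carbon. O5 carries the allyl chain through C2. C1 is the middle carbon of that chain and C3 its terminal methylene.

B: Which bonds change?

A: S9-C3 forms and O5-C2 breaks. C6-O5 rises to a double bond while S9-C6 drops to a single bond. In the allyl chain, C2-C1 rises to a double bond and C1-C3 drops to a single bond. As drawn, from left to right, this step is a concerted [3,3] rearrangement of an O-allylic thiono compound to the S-allylic thiolo compound.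

B: What shape does the saddle point take?

A: In the calculation the reacting atoms form a ring of six atoms, and that ring is a boat.

B: What did the forecaster expect from these structures?

A: The forecaster reasoned that a carbon-oxygen double bond would be much stronger than a carbon-sulfur double bond. It reasoned that trading a carbon-oxygen single bond for a carbon-sulfur single bond would cost less than that gain. It expected a clearly downhill step.

B: And the barrier?

A: The forecaster thought that the thiocarbonyl sulfur would be a soft and polarizable terminus and that the allylic carbon-oxygen bond would be fairly weak. It argued that a boat should suffer from eclipsing along the forming ring and from repulsion between the flagpole positions. It expected the long carbon-sulfur bonds to soften that cost somewhat, and it judged that the boat should lie above a chair.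

B: How high is the saddle point, then?

A: Take the convention: unless something else is named, an energy here is an electronic energy at ωB97M-V/def2-TZVP on geometries from B3LYP-D3(BJ)/def2-SVP in the gas phase, and a barrier is counted from the reactant at its lowest located minimum. The calculation arrives at a barrier of 30.6 kcal/mol in electronic energy above the reactant at its lowest located minimum at ωB97M-V/def2-TZVP//B3LYP-D3(BJ)/def2-SVP in the gas phase. The blind forecast of 30.0 kcal/mol for the barrier in electronic energy above the reactant at its lowest located minimum at ωB97M-V/def2-TZVP//B3LYP-D3(BJ)/def2-SVP in the gas phase lies 0.6 kcal/mol under the calculated value and counts as a hit.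

B: What do other levels give?

A: With the saddle point and the minima on both sides kept as optimised at B3LYP-D3(BJ)/def2-SVP, the barrier in electronic energy above the reactant at its lowest located minimum in the gas phase comes to 25.7 kcal/mol at B3LYP-D3(BJ)/def2-SVP, 28.8 kcal/mol at PBE0-D3(BJ)/def2-SVP, 30.3 kcal/mol at ωB97X-D/def2-TZVP and 30.6 kcal/mol at ωB97M-V/def2-TZVP. Measured against the level of the geometry, two of them stand out in the same way. Going from B3LYP-D3(BJ)/def2-SVP to PBE0-D3(BJ)/def2-SVP//B3LYP-D3(BJ)/def2-SVP, in electronic energy in the gas phase, raises the barrier, counted from the reactant at its lowest located minimum, by 3.1 kcal/mol. Going from B3LYP-D3(BJ)/def2-SVP to ωB97X-D/def2-TZVP//B3LYP-D3(BJ)/def2-SVP, in electronic energy in the gas phase, raises the barrier, counted from the reactant at its lowest located minimum, by 4.6 kcal/mol.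

B: And a medium around the molecule?

A: Acetonitrile comes in two models. Going from the gas phase to a conductor-like polarizable continuum model of acetonitrile at B3LYP-D3(BJ)/def2-SVP, in electronic energy, lowers the barrier, counted from the reactant at its lowest located minimum, by 2.2 kcal/mol. Going from the gas phase to the SMD (solvation model based on density) continuum model of acetonitrile at B3LYP-D3(BJ)/def2-SVP, in electronic energy, lowers the barrier, counted from the reactant at its lowest located minimum, by 2.1 kcal/mol. Toluene comes in the same two. Going from the gas phase to a conductor-like polarizable continuum model of toluene at B3LYP-D3(BJ)/def2-SVP, in electronic energy, lowers the barrier, counted from the reactant at its lowest located minimum, by 1.1 kcal/mol. Going from the gas phase to the SMD (solvation model based on density) continuum model of toluene at B3LYP-D3(BJ)/def2-SVP, in electronic energy, moves the barrier, counted from the reactant at its lowest located minimum, by 1.0 kcal/mol, which counts as about the same.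

B: Where does the step lead?

A: The path ends with a reaction energy in electronic energy between the minima at the two ends of the path at ωB97M-V/def2-TZVP//B3LYP-D3(BJ)/def2-SVP in the gas phase that comes to -14.8 kcal/mol. Its geometry level gives a reaction energy in electronic energy between the minima at the two ends of the path at B3LYP-D3(BJ)/def2-SVP in the gas phase that comes to -14.0 kcal/mol. The step also has a reaction energy in electronic energy between the separate, relaxed molecules of the two sides at ωB97M-V/def2-TZVP//B3LYP-D3(BJ)/def2-SVP in the gas phase that comes to -14.3 kcal/mol. The blind forecast of -14.0 kcal/mol for the reaction energy in electronic energy between the separate, relaxed molecules of the two sides at ωB97M-V/def2-TZVP//B3LYP-D3(BJ)/def2-SVP in the gas phase lies 0.3 kcal/mol over the calculated value and counts as a hit.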